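Notes to self: one saddle point, several levels. In `O[CH-:4][NH+:9]=[CH2:2]` C4 carries a hydroxyl group, a hydrogen and the formal negative charge. It is bonded to N9, which carries the formal positive charge and a double bond to the methylene end C2. In `C[CH2:7]O` C7 carries a methyl group, a hydroxyl group, one further hydrogen and H7. Comparing these with `[CH3:2][NH:9][CH:4](O)[CH:7](C)O`, two bonds form and one breaks: C4-C7 forms, C2-H7 forms and C7-H7 breaks. The methylene end C2 becomes a methyl group on N9, and C4 and C7 end up as neighbours, each keeping its hydroxyl group.

The saddle point of this step and the minima on both sides were optimised at B3LYP-D3(BJ)/def2-SVP. Every other level below is a single point on those geometries. Open for me: how high is the barrier at the level of the geometries? What number does each other level give for this same saddle point? And how far is each of those numbers from the first one?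

Unless something else is named, an energy here is an electronic energy at B3LYP-D3(BJ)/def2-SVP in the gas phase, and a barrier is counted from the separated molecules. At the level of the geometries, the step has a barrier in electronic energy above the separated molecules at B3LYP-D3(BJ)/def2-SVP in the gas phase that comes to 18.4 kcal/mol.

Single points next, starting from the level that keeps the basis set of the optimisation. There the step has a barrier in electronic energy above the separated molecules at B3LYP/def2-SVP//B3LYP-D3(BJ)/def2-SVP in the gas phase that comes to 23.9 kcal/mol. The two remaining levels share a different basis set. The first of them gives the saddle point a barrier in electronic energy above the separated molecules at M06-2X/def2-TZVP//B3LYP-D3(BJ)/def2-SVP in the gas phase that comes to 25.1 kcal/mol. The last level on my list gives it a barrier in electronic energy above the separated molecules at ωB97M-V/def2-TZVP//B3LYP-D3(BJ)/def2-SVP in the gas phase that comes to 24.1 kcal/mol.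

Now the shifts against the level of the geometries, in the same order. Going from B3LYP-D3(BJ)/def2-SVP to B3LYP/def2-SVP//B3LYP-D3(BJ)/def2-SVP, in electronic energy in the gas phase, raises the barrier, counted from the separated molecules, by 5.5 kcal/mol. For the second level on the list, going from B3LYP-D3(BJ)/def2-SVP to M06-2X/def2-TZVP//B3LYP-D3(BJ)/def2-SVP, in electronic energy in the gas phase, raises the barrier, counted from the separated molecules, by 6.7 kcal/mol. And for the last one, going from B3LYP-D3(BJ)/def2-SVP to ωB97M-V/def2-TZVP//B3LYP-D3(BJ)/def2-SVP, in electronic energy in the gas phase, raises the barrier, counted from the separated molecules, by 5.7 kcal/mol.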